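On seeing `[H]/N=[CH:8]\[N:9](O)/[C:6](N)=[N:7]/[H]` beside `[H]/N=[CH:8]\[NH:7]/[C:6](N)=[N:9]\O`, the forecaster thought of a group shift between two nitrogens that share one carbon. What has to be known before anything is estimated? Which bonds differ between the two drawings. C8-N7 forms and N9-C8 breaks. N9-C6 rises to a double bond, and C6-N7 drops to a single bond. The four reacting atoms, N9, C6, N7 and C8, make up a four-membered ring at the saddle point.

How would the geometry of that ring be guessed from the drawings alone? The forecaster reasoned that the forming and the breaking bond are of the same type. It thought that the product would have only a mild energetic advantage. The two partial bonds were therefore expected to be stretched to roughly equal lengths, and the transition state was expected to be central. The forming bond was guessed to be slightly the longer of the two.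

How would the height be guessed? The forecaster argued that N7 should reach C8 readily and that the hydroxyl group should help N9 to let go. It reasoned that the amino group on C6 should steady the charge arising on N9. Against this the forecaster held that a four-membered ring is a costly arrangement, and that the migrating group would have to give up its conjugation. Its guess for the barrier was expected to weigh these two sides.

Now the geometry of the saddle point, which is the first thing to check. The calculation gives lengths of 1.84 Å for C8-N7 and 1.83 Å for N9-C8 at the transition state. Lengths alone do not say how much bonding remains, and a measure has to be fixed: by bond order is meant the Wiberg bond order in the IAO basis, by charge the IAO charge, at B3LYP-D3(BJ)/def2-SVP on the data set's geometries. With that measure the calculation finds a C8-N7 bond order of 0.52 at the transition state and an N9-C8 bond order of 0.49. On the share of each change: C8-N7 has made 47% of its change in bond order, and N9-C8 has made 55% of its change in bond order. The two bonds inside the amidine unit show an N9-C6 bond order of 1.33 and a C6-N7 bond order of 1.37. As one figure for the four changes the calculation gives a synchronicity of 0.92 at the transition state.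

What must be settled before an energy is quoted? The convention: unless something else is named, an energy here is an electronic energy at B3LYP-D3/TZVP in the gas phase, and a barrier is counted from the reactant as the data set optimised it on its own. The energies are the RGD1 data set's own, at B3LYP-D3/TZVP; the set assigned the saddle point to this reaction with a trained classifier and reports no path followed from it at a DFT level; bond orders and charges are ours, at B3LYP-D3(BJ)/def2-SVP on the data set's geometries. For the forward step the calculation gives a 43.3 kcal/mol barrier in electronic energy at B3LYP-D3/TZVP in the gas phase (above the reactant as the data set optimised it on its own). For the balance of the two sides it gives a reaction energy of -7.0 kcal/mol in electronic energy at B3LYP-D3/TZVP in the gas phase (between the molecules of the two sides, each as the data set optimised it on its own). For the way back it gives a reverse barrier of 50.3 kcal/mol in electronic energy at B3LYP-D3/TZVP in the gas phase (above the product as the data set optimised it on its own).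

What became of each guess? On the forming bond: the blind forecast of 1.92 Å for C8-N7 at the transition state came out 0.08 Å too long, which counts as a hit. On the breaking bond: the forecast of 1.90 Å for N9-C8 came out 0.07 Å too long, which counts as a hit. On the look of the saddle point: the blind forecast that the transition state would be central holds: the saddle point is central. On the height: the blind forecast of 33.0 kcal/mol for the barrier in electronic energy at B3LYP-D3/TZVP in the gas phase (above the reactant as the data set optimised it on its own) came out 10.3 kcal/mol too low.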